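`C/[N:4]=[C:7](\O)[C:1](C)(C)[C:6]#N`

Groups at the reacting atoms as drawn: C1 carries two methyl groups and the cyano group through its carbon C6, the neighbouring C7 carries a hydroxyl group, and N4 carries a methyl group: `C/[N:4]=[C:7](\O)[C:1](C)(C)[C:6]#N>>C[N:4]([C:6]#N)[C:7](O)=[C:1](C)C`.

This step is classed by the bonds that change in it: a carbon-nitrogen bond forms, a carbon-carbon bond breaks, a carbon-carbon single bond becomes a double bond and a carbon-nitrogen double bond becomes a single bond; the other members are steps that start from one molecule, taken from a public data set and computed anew, that share this pattern. The class takes in which changing bonds share an atom and leaves out all else in a structure; in size the members go up to 10 non-hydrogen atoms.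

The reactant is one open-chain molecule. C7 is double-bonded to N4 and single-bonded to the hydroxyl oxygen and to C1. C1 is a quaternary carbon, its four carbon neighbours being the two methyl carbons, C7 and the cyano carbon C6. N4 has no hydrogen on it. Along the chain N4, C7, C1, C6, three bonds separate N4 from the cyano carbon, and every change of the step lies among these four atoms. N4-C6 forms. C1-C6 breaks, and the cyano group is lost from C1. C1-C7 rises to a double bond, and C7-N4 drops to a single bond. At the saddle point the reacting atoms N4, C7, C1 and C6 form a ring of four atoms. The product is an isomer of the reactant, an enol with the cyano group on nitrogen: N4 bears the cyano group beside its methyl group and C7, and C1 bears its two methyl groups and the new double bond to the hydroxyl-bearing C7.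

Measured from the minimum at the reactant end of the path, the two barriers share one level, B3LYP-D3(BJ)/def2-SVP in the gas phase, which also gave geometries and harmonic frequencies; in this class one molecule passes through the saddle point. A barrier with zero-point energy is the electronic barrier plus the change in the energy that vibrations retain at absolute zero. A correction of -1.4 kcal/mol leads from this step's barrier of 63.1 kcal/mol in electronic energy to 61.7 kcal/mol with zero-point energy. The class is counted over 281 steps: their median correction is -2.1 kcal/mol, and four in five of them fall between -3.2 kcal/mol and -1.4 kcal/mol; the step told here lies at the upper end of that range. Taking 2.1 kcal/mol off the electronic barrier of each of these steps gave the one with zero-point energy to within 1.1 kcal/mol in at least four cases in five: the margin to keep. 63.1 kcal/mol less 2.1 kcal/mol leaves 61.0 kcal/mol; computed: 61.7 kcal/mol; the gap, 0.7 kcal/mol, lies inside the margin.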